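`C[Si](C)(C)C[C:1]1=[CH:2][C:6](=O)[C@H:4]1F`

Fluorine and one hydrogen sit on C4, the one stereocentre of the reactant, which is drawn with a defined configuration. C4 has two ring neighbours: the carbonyl carbon C6 and the alkene carbon C1. C1 carries the trimethylsilylmethyl group, attached through its methylene carbon. The silicon atom is bonded to that methylene carbon and to three methyl groups. C2, the other alkene carbon, carries one hydrogen and stands between C1 and C6. C6 carries the carbonyl oxygen and no other substituent. The whole molecule, `C[Si](C)(C)CC1=CC(=O)[C@H]1F`, is a four-membered carbon ring that holds both an alkene and a ketone carbonyl.

The reaction, `C[Si](C)(C)C[C:1]1=[CH:2][C:6](=O)[C@H:4]1F>>C[Si](C)(C)C/[C:1]([CH:2]=[C:6]=O)=[CH:4]\F`, opens that ring. The C6-C4 bond breaks. In the same step, C6-C2 rises to a double bond, C1-C4 rises to a double bond, and C2-C1 drops to a single bond. The four ring carbons make up an open chain in the product, running C4, C1, C2, C6. No atom or group leaves the molecule, and the two structures are isomers. What the drawings establish is connectivity and drawn configuration, and this account of the case stays with those.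

The product, `C[Si](C)(C)C/[C:1]([CH:2]=[C:6]=O)=[CH:4]\F`, is a ketene with an alkene attached. C6 stands at one end of the chain as the ketene carbon, with the oxygen still on it. C2 keeps its hydrogen, and C1 still carries the trimethylsilylmethyl group. The fluorine and the hydrogen remain on C4 at the other end of the chain, and the stereocentre is gone. The alkene is drawn with a defined geometry: the fluorine stands on the same side of it as the trimethylsilylmethyl group, opposite C2.

For this reaction's class there is a card, counted over 30 reactions that we computed ourselves; as drawn, each is an electrocyclic ring opening of a cyclobutenone to a vinylketene, and each has a path that joins its two ends; all of them start from a 4-fluorocyclobutenone with a group at position 3. A barrier counts from the minimum at the reactant end of the path; all energies are electronic, at ωB97M-V/def2-TZVP//B3LYP-D3(BJ)/def2-SVP in the gas phase. On the card the middle eight tenths of the barriers run from 24.6 kcal/mol to 38.5 kcal/mol, around a median of 26.0 kcal/mol. As an estimate for a member left out, the median of the others has a mean absolute error of 3.0 kcal/mol; for 77% of the members it lies within two kcal/mol. This reaction's own estimate, made without it, is 26.0 kcal/mol. The calculation gives a barrier of 25.3 kcal/mol. Among the card's barriers this one lies inside the span that holds eight of ten. At 0.7 kcal/mol too high, the estimate's miss is smaller than the card's mean error of 3.0 kcal/mol. At the saddle point, for C6-C4 eight of ten of the card's reactions have 2.07 Å to 2.12 Å, the card estimates 2.10 Å, and the calculation gives 2.09 Å. As judged by how far its bonds have changed, the saddle point is central.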